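`CO[C:4](C)=[C:6]=O.CCC[CH:2]=[O:7]>>CCC[C@H:2]1[C@:4](C)(OC)[C:6](=O)[O:7]1` and `CC(C)[C:4](C)=[C:6]=O.CCC[CH:2]=[O:7]>>CCC[C@@H:2]1[C@@:4](C)(C(C)C)[C:6](=O)[O:7]1`.

Read from left to right, both reactions drawn here are of one class: each is a [2+2] cycloaddition of a ketene with a carbonyl compound to a beta-lactone.

Same in both: one partner is butanal, an aldehyde with a propyl chain on its carbonyl carbon C2 and with O7 as its carbonyl oxygen. The other partner is a ketene, with C4 double-bonded to C6 and C6 double-bonded to its own oxygen. C4 carries a methyl group in both members. Two bonds form, C4-C2 and C6-O7. Nothing breaks as drawn: C4-C6 drops to a single bond, and C2-O7 drops to a single bond. The oxygen on C6 stays a carbonyl oxygen.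

The one change is the other group on C4: a methoxy group, joined through its oxygen, in the methoxy member, and an isopropyl group, joined through its branching carbon, in the isopropyl member. So the changed group sits directly on a reacting atom, and C4 is an atom that gains a bond.

Each product is a beta-lactone with a four-membered ring. Going round the ring: C2, C4, C6, O7. C2 keeps the propyl chain and its hydrogen, C6 is the lactone carbonyl carbon, and C4 ends up with four carbon or oxygen neighbours: C2, C6, the methyl group and the changed group.

Gaps of 1.0 kcal/mol or less are left uncalled; for either member a barrier is the height above the separated molecules; electronic energy and the gas phase hold for every barrier here; both levels are asked on one set of geometries, optimised at B3LYP-D3(BJ)/def2-SVP.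

At B3LYP-D3(BJ)/def2-SVP, the methoxy member has a barrier of 10.9 kcal/mol and the isopropyl member one of 21.4 kcal/mol; the gap is 10.5 kcal/mol, and the lower barrier is the methoxy member's.

At B3LYP-D3(BJ)/def2-TZVP one finds a barrier of 13.9 kcal/mol for the methoxy member and of 24.6 kcal/mol for the isopropyl member; the gap is 10.7 kcal/mol, and the lower barrier is the methoxy member's.

Going from B3LYP-D3(BJ)/def2-SVP to B3LYP-D3(BJ)/def2-TZVP, the barrier of the methoxy member moves by +3.0 kcal/mol, that of the isopropyl member by +3.2 kcal/mol; taken as the isopropyl member's barrier less the methoxy member's, the gap is +10.5 kcal/mol at B3LYP-D3(BJ)/def2-SVP and +10.7 kcal/mol at B3LYP-D3(BJ)/def2-TZVP, a move of 0.2 kcal/mol.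

Taking the counted pairs of the class together, 461 pairs of 357 reactions, by size, the median move is 2.8 kcal/mol for a barrier and 0.4 kcal/mol for a gap, and eight gaps of ten move by 0.8 kcal/mol or less; counted over the 338 pairs whose gap is called at B3LYP-D3(BJ)/def2-SVP: the same order at B3LYP-D3(BJ)/def2-TZVP in 323, the other order in none, too close to call in 15; this pair is among those counted.

For a further pair of this class, the gap at B3LYP-D3(BJ)/def2-TZVP is estimated as the gap at B3LYP-D3(BJ)/def2-SVP, plus or minus 0.8 kcal/mol in eight cases of ten; a single barrier is another matter: its median move, 2.8 kcal/mol, is at least twice the gap's, 0.4 kcal/mol; none of these numbers says how accurate either level is.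

This pair's own move of the gap, 0.2 kcal/mol, lies within the 0.8 kcal/mol of eight in ten; and the order stands: the lower barrier is the methoxy member's at B3LYP-D3(BJ)/def2-SVP and at B3LYP-D3(BJ)/def2-TZVP.

How often such an estimate holds was counted on some computed cases of the class; for further cases it may hold less often.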